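`C[C@@:7](c1cc(F)cc(F)c1)([CH2:5][CH:2]=[CH2:6])[CH:4]=[CH2:9]`

The question asks how high the barrier of this step is and which number the phrase "the barrier" refers to. C7 carries a methyl group, a difluorophenyl ring, the vinyl arm C4=C9 and the allyl arm that starts at C5, while C2 stands between C5 and the methylene end C6. The reaction as drawn is `C[C@@:7](c1cc(F)cc(F)c1)([CH2:5][CH:2]=[CH2:6])[CH:4]=[CH2:9]>>C/[C:7](c1cc(F)cc(F)c1)=[CH:4]/[CH2:9][CH2:6][CH:2]=[CH2:5]`.

The step drawn here, read from left to right, is a Cope rearrangement.

C6-C9 forms and C5-C7 breaks. C2-C5 and C7-C4 each rise to a double bond, while C6-C2 and C4-C9 each drop to a single bond. At the transition state the reacting atoms form a ring of six atoms in a chair shape.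

From the structures alone, the forecaster reasoned that stretching C5-C7 would bring relief at the heavily substituted C7. It thought the aryl ring would delocalize partial radical character on C7 at the transition state. It expected both effects to put the barrier below that of the unsubstituted hexadiene. For the overall energy change, the forecaster expected a clearly exothermic step. It reasoned that two terminal monosubstituted alkenes would become one terminal alkene and one trisubstituted alkene conjugated with the ring. It assumed that this gain would add to the relief at C7, with nothing comparable lost.

One convention applies from here on: unless something else is named, an energy here is an electronic energy at ωB97M-V/def2-TZVP on geometries from B3LYP-D3(BJ)/def2-SVP in the gas phase and a barrier is counted from the reactant at its lowest located minimum. The calculation arrives at a 38.1 kcal/mol barrier in electronic energy above the reactant at its lowest located minimum at ωB97M-V/def2-TZVP//B3LYP-D3(BJ)/def2-SVP in the gas phase.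

The blind forecast of 28.0 kcal/mol for the barrier in electronic energy above the reactant at its lowest located minimum at ωB97M-V/def2-TZVP//B3LYP-D3(BJ)/def2-SVP in the gas phase proved 10.1 kcal/mol too low.

The first correction brings a 37.2 kcal/mol barrier in electronic energy with zero-point energy above the reactant at its lowest located minimum at ωB97M-V/def2-TZVP//B3LYP-D3(BJ)/def2-SVP in the gas phase. Next comes a 36.6 kcal/mol barrier in enthalpy above the reactant at its lowest located minimum at ωB97M-V/def2-TZVP//B3LYP-D3(BJ)/def2-SVP in the gas phase.

The free energy of activation is the difference in free energy between the transition state and the reactant. For this step the value is a 38.3 kcal/mol barrier in free energy (harmonic, 1 atm) above the reactant at its lowest located minimum at ωB97M-V/def2-TZVP//B3LYP-D3(BJ)/def2-SVP in the gas phase. As for the shift at the geometry level, going from electronic energy to free energy (harmonic, 1 atm) at B3LYP-D3(BJ)/def2-SVP in the gas phase moves the barrier, counted from the reactant at its lowest located minimum, by 0.2 kcal/mol: the two values count as about the same. The treatment of the low modes gives a 37.9 kcal/mol barrier in free energy (low modes after Grimme, 1 atm) above the reactant at its lowest located minimum at ωB97M-V/def2-TZVP//B3LYP-D3(BJ)/def2-SVP in the gas phase. The standard state comes next, with a 38.3 kcal/mol barrier in free energy (harmonic, 1 M) above the reactant at its lowest located minimum at ωB97M-V/def2-TZVP//B3LYP-D3(BJ)/def2-SVP in the gas phase and a 37.9 kcal/mol barrier in free energy (low modes after Grimme, 1 M) above the reactant at its lowest located minimum at ωB97M-V/def2-TZVP//B3LYP-D3(BJ)/def2-SVP in the gas phase.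

The starting point of the count can move as well, and the calculation also offers a 35.5 kcal/mol barrier in electronic energy above the minimum at the reactant end of the path at ωB97M-V/def2-TZVP//B3LYP-D3(BJ)/def2-SVP in the gas phase.

Where does the step lead? The path ends with a reaction energy that comes to -6.4 kcal/mol in electronic energy between the minima at the two ends of the path at ωB97M-V/def2-TZVP//B3LYP-D3(BJ)/def2-SVP in the gas phase. The product side shows a reaction energy that comes to -3.4 kcal/mol in electronic energy between the reactant and the product, each at its lowest located minimum at ωB97M-V/def2-TZVP//B3LYP-D3(BJ)/def2-SVP in the gas phase. The geometry level gives a reaction energy that comes to -8.2 kcal/mol in electronic energy between the minima at the two ends of the path at B3LYP-D3(BJ)/def2-SVP in the gas phase. The blind forecast of -10.0 kcal/mol for the reaction energy in electronic energy between the reactant and the product, each at its lowest located minimum at ωB97M-V/def2-TZVP//B3LYP-D3(BJ)/def2-SVP in the gas phase proved 6.6 kcal/mol too low.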